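`Fc1ccccc1[C:3]#[N+:6][CH2-:1].C[N:2]=[CH2:4]`

Notes for later, starting from the drawings. C3 carries a benzene ring with a fluorine on the ring carbon next to the point of attachment, an ortho fluorine. As drawn, C3 is triple-bonded to N6, N6 holds the formal positive charge, and next to it sits C1, a methylene end with the formal negative charge. One molecule is thus a chain of three heavy atoms, C3, N6 and C1, with the fluorophenyl group on one end and two hydrogens on the other. In the other molecule, N2 carries a methyl group and is double-bonded to C4, a methylene end with nothing else on it.

The step as drawn: `Fc1ccccc1[C:3]#[N+:6][CH2-:1].C[N:2]=[CH2:4]>>C[N:2]1[CH2:1][N:6]=[C:3](c2ccccc2F)[CH2:4]1`

As drawn, from left to right, this step is a 1,3-dipolar cycloaddition of a nitrile ylide to an imine.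

Reading across the arrow, C3 has to bond to C4 and C1 has to bond to N2, so two bonds form, C3-C4 and C1-N2. C4-N2 drops to a single bond, and C3-N6 drops from a triple to a double bond. The product has a five-membered ring. Walking round it: N2, C1, N6, C3, C4, and back to N2. The methyl group stays on N2 and the fluorophenyl group stays on C3. C1 and C4 end up as ring methylene groups, both joined to N2.

Two things stay open for the path: the place of the transition state, and the order in which the new bonds change.

Here the level is B3LYP-D3(BJ)/def2-SVP in the gas phase, energies are told in electronic energy and a barrier is measured from the complex of the two partners, save where something else is named. The bond orders are of Wiberg's kind, in the IAO basis and the charges are IAO charges.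

The atoms to watch are C3 and C4, and then C1 and N2. 23% of the way along the stretch of the path in which the bonds change, the electronic energy at B3LYP-D3(BJ)/def2-SVP in the gas phase lies 6.9 kcal/mol above the complex of the two partners; C3-C4 measures 2.50 Å (bond order 0.14), C1-N2 measures 2.69 Å (0.09).

Where does the transition state lie? 43% of the stretch of the path in which the bonds change lies before the transition state. The climb to it comes out as a barrier of 8.9 kcal/mol at B3LYP-D3(BJ)/def2-SVP in the gas phase, in electronic energy, above the complex of the two partners. Beside it stands a barrier of 9.9 kcal/mol at ωB97M-V/def2-TZVP//B3LYP-D3(BJ)/def2-SVP in the gas phase, in electronic energy, above the complex of the two partners.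

How far have the bond changes come at that saddle point? Judged by how far the bond changes have come at the transition state, 25% on average (under 40% early, over 60% late), the transition state is early; the per cent of the stretch says where it lies on the way, which is another measure.

Back to the pairs C3 and C4, C1 and N2. 51% of the way along the stretch of the path in which the bonds change, the electronic energy at B3LYP-D3(BJ)/def2-SVP in the gas phase lies 8.1 kcal/mol above the complex of the two partners; C3-C4 measures 2.22 Å (bond order 0.38), C1-N2 measures 2.28 Å (0.32). From the point at 51% of that stretch the energy has 66.9 kcal/mol yet to fall to the minimum at the product end of the path. The step as a whole comes out with a reaction energy of -58.8 kcal/mol at B3LYP-D3(BJ)/def2-SVP in the gas phase, in electronic energy, between the minima at the two ends of the path.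

Do C3-C4 and C1-N2 change together, or one after the other? Along the path C3-C4 and C1-N2 change together. Along the path the bonds change in one stage. C3-C4 has made half of its change by 58% of the stretch of the path in which the bonds change, and C1-N2 has made half of its change by 62% of that stretch.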